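Let me start with what the two paths share. The same two molecules come in: `C=CC#[N+][O-]` and `C=C(Br)C(=O)OC`. I put the labels on. In `C=C[C:3]#[N+:8][O-:9]` the chain runs C3, N8, O9, with a positive charge on N8 and a negative charge on O9. A vinyl group sits on C3. In `COC(=O)[C:7](Br)=[CH2:2]` a double bond joins C2 and C7. C2 is a bare methylene end. C7 carries the bromine and the ester group.

Whatever the pairing, the outcome has the same frame. C3 and O9 are the two ends of the chain, and C2 and C7 are the two ends of the double bond. Two new bonds form, and a ring of five atoms closes: C3, N8, O9 and the two alkene carbons. C2-C7 drops to a single bond. C3-N8 is drawn triple in the start and double in the product. The formal charges on N8 and O9 are gone in the drawn product. The vinyl group stays on C3 throughout.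

Now the fork. The two ends of the double bond differ, so the two pairings give different molecules. I write out both. In the first, C3-C2 forms and O9-C7 forms. C7 ends with four neighbours: bromine, the ester carbon, O9 and C2. That is the substituted carbon at oxygen path, `C=C[C:3]#[N+:8][O-:9].COC(=O)[C:7](Br)=[CH2:2]>>C=C[C:3]1=[N:8][O:9][C@:7](Br)(C(=O)OC)[CH2:2]1`. In the second, C3-C7 forms and O9-C2 forms. C7 now ends with bromine, the ester carbon, C3 and C2. That is the substituted carbon at carbon path, `C=C[C:3]#[N+:8][O-:9].COC(=O)[C:7](Br)=[CH2:2]>>C=C[C:3]1=[N:8][O:9][CH2:2][C@:7]1(Br)C(=O)OC`.

I have three open questions. Which pairing has the lower barrier? How far has each new bond come at its transition state? Do the two new bonds of a path keep pace with each other?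

I want a length and a progress figure for each new bond, and the bond orders are of Wiberg's kind, in the IAO basis, at B3LYP-D3(BJ)/def2-SVP. I take the substituted carbon at oxygen path first. How far apart are the reacting atoms at the saddle point? The optimised structure has lengths of 2.13 Å for C3-C2 and 2.47 Å for O9-C7 at the transition state of the substituted carbon at oxygen path. How much of the bonding change has happened there? C3-C2 stands at 33% of its change in bond order, and O9-C7 stands at 16% of its change in bond order.

I turn to the substituted carbon at carbon path and ask the same two things. Its saddle point shows lengths of 2.24 Å for C3-C7 and 2.13 Å for O9-C2 at the transition state of the substituted carbon at carbon path. In bond order, C3-C7 stands at 28% of its change in bond order, and O9-C2 stands at 33% of its change in bond order.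

Now the barriers. Energies are given in electronic energy at ωB97M-V/def2-TZVP//B3LYP-D3(BJ)/def2-SVP in the gas phase, unless something else is named, and a barrier is counted from the separated molecules. Setting the two paths side by side, from the substituted carbon at carbon path to the substituted carbon at oxygen path the barrier in electronic energy above the separated molecules at ωB97M-V/def2-TZVP//B3LYP-D3(BJ)/def2-SVP in the gas phase goes down by 1.9 kcal/mol, from 12.3 kcal/mol to 10.4 kcal/mol. That settles my first question: the substituted carbon at oxygen path is favoured over the substituted carbon at carbon path, of the paths computed.

Next I go back to the transition states and take the pace of the bonds, one path at a time. In the pair C3-C2 and O9-C7, which bond has come further? At the transition state of the substituted carbon at oxygen path, O9-C7 is less advanced than C3-C2. And in the pair C3-C7 and O9-C2? At the transition state of the substituted carbon at carbon path, O9-C2 and C3-C7 are about equally far along.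

Where do these saddle points stand along their paths? The transition state is early in both paths.

I still have the two products to compare, each with its five-membered ring. How do they stand against the starting molecules? The reaction energy in electronic energy between the separate, relaxed molecules of the two sides at ωB97M-V/def2-TZVP//B3LYP-D3(BJ)/def2-SVP in the gas phase on the substituted carbon at oxygen path, -51.4 kcal/mol, is lower than that on the substituted carbon at carbon path, -46.7 kcal/mol.

I take a final look at the barriers, at the level that built the geometries. The barrier in electronic energy above the separated molecules at B3LYP-D3(BJ)/def2-SVP in the gas phase on the substituted carbon at oxygen path, 5.0 kcal/mol, is lower than that on the substituted carbon at carbon path, 7.8 kcal/mol.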